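`C[C:2](=[C:4]=O)/[CH:5]=[CH:1]\N`

Four carbons carry all the change in this step, and at the saddle point these reacting atoms, C1, C5, C2 and C4, form a ring of four. The starting material `C[C:2](=[C:4]=O)/[CH:5]=[CH:1]\N` is an open chain. C4 is the central carbon of the ketene end and is doubly bonded to C2, which also carries the methyl group. C2 is joined by a single bond to C5, and C5 is doubly bonded to C1, the carbon that holds the amino group. The product `C[C:2]1=[CH:5][C@@H:1](N)[C:4]1=O` is a cyclobutenone.

Reading one drawing against the other gives the bond changes. C1-C4 forms and closes the chain. C2-C4 drops to a single bond. C2-C5 rises to a double bond. C5-C1 drops to a single bond. The oxygen stays doubly bonded to C4, and the nitrogen stays on C1, which becomes a stereocentre.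

The saddle point and the minima on both sides of it were optimised at B3LYP-D3(BJ)/def2-SVP in the gas phase. The other levels are energy evaluations on those same structures. A word on conventions comes in here: unless something else is named, an energy here is an electronic energy at B3LYP-D3(BJ)/def2-SVP in the gas phase, and a barrier is counted from the minimum at the reactant end of the path.

A chemist who meets a barrier for this ring closure meets it at some level. How much does the number move when the level is changed? Which way does it move? What part does the dispersion term play?

Take the dispersion term to begin with: at B3LYP-D3(BJ)/def2-SVP, in electronic energy, the D3(BJ) dispersion term moves the barrier, counted from the minimum at the reactant end of the path, by 0.0 kcal/mol, which counts as about the same. Then the other functional with its own basis set: in electronic energy in the gas phase, the change from B3LYP-D3(BJ)/def2-SVP to M06-2X/def2-TZVP//B3LYP-D3(BJ)/def2-SVP raises the barrier, counted from the minimum at the reactant end of the path, by 1.4 kcal/mol.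

Now the heights of the climb in the same order of levels: keeping the structures of the saddle point and of the minima on both sides as B3LYP-D3(BJ)/def2-SVP gave them, the barrier in electronic energy above the minimum at the reactant end of the path in the gas phase is 38.1 kcal/mol at B3LYP-D3(BJ)/def2-SVP, 38.1 kcal/mol at B3LYP/def2-SVP and 39.5 kcal/mol at M06-2X/def2-TZVP.

That leaves the balance between open chain and closed ring. At the geometry's own level the calculation finds a reaction energy of 4.4 kcal/mol in electronic energy between the minima at the two ends of the path at B3LYP-D3(BJ)/def2-SVP in the gas phase. With the dispersion term left out there is a reaction energy of 3.9 kcal/mol in electronic energy between the minima at the two ends of the path at B3LYP/def2-SVP//B3LYP-D3(BJ)/def2-SVP in the gas phase. The third level returns a reaction energy of 3.5 kcal/mol in electronic energy between the minima at the two ends of the path at M06-2X/def2-TZVP//B3LYP-D3(BJ)/def2-SVP in the gas phase.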